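Look with me at what sits on the reacting atoms in this reaction: `CC(=O)[N-:3][N+:1](C)=[CH2:4].Fc1cccc([C:6]#[CH:7])c1>>CC(=O)[N:3]1[N:1](C)[CH2:4][CH:7]=[C:6]1c1cccc(F)c1`. As drawn, from left to right, this step is a 1,3-dipolar cycloaddition of an azomethine imine to an alkyne.

What do you find on the azomethine imine? N3 carries the formal negative charge and an acetyl group, N1 carries the formal positive charge and a methyl group, and C4 is a methylene end joined to N1 by a double bond. And on the alkyne? C6 carries a phenyl ring with a fluorine in the meta position, C7 is the terminal carbon with its one hydrogen, and a triple bond joins the two.

Now, which bonds change? Two bonds form between the molecules. The new bond C4-C7 joins the methylene end to the terminal alkyne carbon, and the new bond N3-C6 joins the acetyl-bearing nitrogen to the carbon that holds the aryl ring. C4-N1 drops to a single bond, and C7-C6 goes from a triple bond to a double bond.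

What is new in the product? You see a five-membered ring of two nitrogens and three carbons, with both nitrogens neutral as drawn. C4 is now a ring methylene, C7 is a ring alkene carbon bearing its hydrogen, and C6 is a ring alkene carbon bearing the aryl ring and N3.

On geometries from B3LYP-D3(BJ)/def2-SVP throughout: electronic energies in the gas phase, with barriers from the separated molecules. Between B3LYP-D3(BJ)/def2-SVP and B3LYP-D3(BJ)/def2-TZVP this step's barrier moves by +3.5 kcal/mol: from 5.6 kcal/mol to 9.1 kcal/mol. The median move among 392 steps of its class computed alike is +4.2 kcal/mol; eight of ten of those steps lie between +3.2 kcal/mol and +5.2 kcal/mol: this step lies inside that span. Take what B3LYP-D3(BJ)/def2-SVP gives for the barrier of a next step computed alike, add the class's median, and the result estimates the B3LYP-D3(BJ)/def2-TZVP barrier within an allowance of 1.0 kcal/mol: the sum lay that near in eight of ten or more of the steps counted. By themselves this step's two barriers differ by 3.5 kcal/mol; counting the median in, the sum is 9.8 kcal/mol, the distance 0.7 kcal/mol: within the allowance. This step is itself among the 392 steps counted.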